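`Clc1ccc([C:7]#[N+:1][S-:8])cc1.C[C:9](C=O)=[CH2:3]>>C[C@@:9]1(C=O)[S:8][N:1]=[C:7](c2ccc(Cl)cc2)[CH2:3]1`

`COC(=O)C[C:7]#[N+:1][S-:8].C[C:9](C=O)=[CH2:3]>>COC(=O)C[C:7]1=[N:1][S:8][C@:9](C)(C=O)[CH2:3]1`

The two reactions shown share their class: either one, taken from left to right as drawn, is a 1,3-dipolar cycloaddition of a nitrile sulfide to an alkene.

The single change between the two structures is the group on C7: the 4-chlorophenyl member carries a 4-chlorophenyl ring there, and the (methoxycarbonyl)methyl member carries a methylene unit bearing a methyl ester. The left-hand side of either reaction holds two separate molecules. One is the nitrile sulfide, a chain of C7, N1 and S8 with C7-N1 drawn triple, a formal positive charge on N1 and a formal negative charge on S8. The other is the alkene, with its double bond between C3, a terminal methylene, and C9, which bears a methyl group and an aldehyde group. The right-hand side holds one molecule built on a five-membered ring. That ring runs through S8, N1, C7, C3 and C9. Two bonds stand on the right-hand side that the left-hand side lacks: C7-C3 and S8-C9. C7-N1 is double there, C3-C9 is single, and the formal charges are gone. On both sides the changed group sits directly on C7, an atom whose bonds change. In the 4-chlorophenyl member a ring carbon is the attached atom, and the chlorine stands further off, at the para position of that ring. In the (methoxycarbonyl)methyl member the methylene carbon is the attached atom, and the ester group stands one atom further off.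

Which member has the lower, that is the more negative, reaction energy is said only for differences above 1.0 kcal/mol; the four numbers rest on the structures optimised at B3LYP-D3(BJ)/def2-SVP, on which the harmonic frequencies are computed at the same level; one definition serves both members: right-hand side less left-hand side, taken between the separate, relaxed molecules of the two sides; what is compared throughout is the reaction energy at B3LYP-D3(BJ)/def2-SVP in the gas phase; the conditions behind a free energy are an ideal gas at 1 atm for each molecule, and 298.15 K; both reactions join two molecules into one; the entropy lost with the free motion of two molecules enters only the free energy, with a plus sign.

The 4-chlorophenyl member's reaction energy in electronic energy amounts to -41.7 kcal/mol, the (methoxycarbonyl)methyl member's to -45.6 kcal/mol, so that the (methoxycarbonyl)methyl member lies 3.9 kcal/mol lower.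

Taken in free energy, the reaction energy is -24.9 kcal/mol in the 4-chlorophenyl member's case and -26.5 kcal/mol in the (methoxycarbonyl)methyl member's, so that the (methoxycarbonyl)methyl member lies 1.6 kcal/mol lower.

The (methoxycarbonyl)methyl member's reaction energy less the 4-chlorophenyl member's equals the energy of an exchange on paper, in which the (methoxycarbonyl)methyl member's reaction runs forwards and the 4-chlorophenyl member's backwards.

On going from electronic energy to free energy the reaction energy of the 4-chlorophenyl member shifts by +16.8 kcal/mol, the one of the (methoxycarbonyl)methyl member by +19.1 kcal/mol; the difference was -3.9 kcal/mol and becomes -1.6 kcal/mol: a change of 2.3 kcal/mol.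

Within the class (1,131 counted pairs from 621 reactions), by size, reaction energies shift by 17.4 kcal/mol in the median and differences change by 0.7 kcal/mol; eight in ten differences change by no more than 1.4 kcal/mol; ranking is possible in electronic energy for 879 pairs: in free energy the ranking comes out the same in 802, opposite in none, too close to call in 77; this pair was itself counted.

For a pair of the class that was not counted, no correction is applied: the difference in electronic energy is taken over in free energy, and eight times out of ten that misses by 1.4 kcal/mol or less; the ranking is kept in 802 of 879 ranked pairs; for a single reaction energy the median shift is 17.4 kcal/mol, two times the difference's 0.7 kcal/mol or more; the accuracy of the harmonic treatment is not what these counts test.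

The rule, applied to this pair, misses by 2.3 kcal/mol, outside the 1.4 kcal/mol allowed; and the (methoxycarbonyl)methyl member keeps the lower reaction energy from electronic energy to free energy.

How often such an estimate holds was counted on some computed cases of the class; for further cases it may hold less often.

On the same geometries the more reliable ωB97M-V/def2-TZVP gives electronic reaction energies of -49.7 kcal/mol for the 4-chlorophenyl member and -52.3 kcal/mol for the (methoxycarbonyl)methyl member. In free energy, by the same corrections as above, they become -32.9 kcal/mol for the 4-chlorophenyl member and -33.2 kcal/mol for the (methoxycarbonyl)methyl member, so there the two reaction energies are too close to rank.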